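At the reactant end of the path every bond stands as drawn on the left of `C/[CH:9]=[CH:5]\[NH:4][CH2:7]N>>C[CH2:9]/[CH:5]=[NH+:4]/[CH-:7]N`. On that left side a chain runs from a methyl group through C9 and C5, which are joined by a double bond, to N4, which carries one hydrogen, and on to C7. C5 and C9 each carry one hydrogen. C7 carries an amino group and two hydrogens, one of which is the named H7. No atom on the left bears a formal charge. On the right side the former H7 stands on C9, which is now a methylene group between the methyl group and C5. C7 keeps the amino group and one hydrogen and bears a formal negative charge, and its neighbour N4 bears a formal positive charge. Reading the two sides against each other, C9-H7 forms, C7-H7 breaks, N4-C5 rises to a double bond, and C5-C9 drops to a single bond. H7 is the one atom that changes its partner. C7-N4 is drawn as a single bond on both sides.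

Barriers are counted from the minimum at the reactant end of the path; unless something else is named they are given in electronic energy, in the gas phase, at B3LYP-D3(BJ)/def2-SVP. By bond order is meant the Wiberg bond order in the IAO basis. The atoms to watch are H7 and its two carbon partners, C7 and C9. At 4% of the stretch of the path in which the bonds change the electronic energy at B3LYP-D3(BJ)/def2-SVP in the gas phase is 38.0 kcal/mol above the minimum at the reactant end of the path, with C9-H7 at 2.03 Å (bond order 0.04), C7-H7 at 1.16 Å (0.87).

Where on this stretch does the transition state stand for the passage of H7 from C7 to C9? The transition state lies at 48% of the stretch of the path in which the bonds change. How high is the barrier to this passage of H7? The calculation gives a 70.2 kcal/mol barrier in electronic energy above the minimum at the reactant end of the path at B3LYP-D3(BJ)/def2-SVP in the gas phase. Beside it stands a 75.5 kcal/mol barrier in electronic energy above the minimum at the reactant end of the path at ωB97M-V/def2-TZVP//B3LYP-D3(BJ)/def2-SVP in the gas phase. How far have the bond changes come at this saddle point? Judged by how far the bond changes have come, the transition state is late. Along the path the bonds change in one stage.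

The bonds to read again are C9-H7 and C7-H7. At 97% of the stretch of the path in which the bonds change the electronic energy at B3LYP-D3(BJ)/def2-SVP in the gas phase is 58.4 kcal/mol above the minimum at the reactant end of the path, with C9-H7 at 1.16 Å (bond order 0.86), C7-H7 at 2.22 Å (0.06). The point at 97% of that stretch is not the path's end: its energy stands 27.0 kcal/mol above the minimum at the product end of the path. This step comes with a reaction energy of 31.4 kcal/mol in electronic energy between the minima at the two ends of the path at B3LYP-D3(BJ)/def2-SVP in the gas phase.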